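`C=[CH:9][O:5]C(C)O.[O:4]=[CH2:3]`

Student: When formaldehyde ends up between the vinyl carbon and the ether oxygen, which bonds actually change, and how high is the hill?

Two bonds are made and one is broken: C3-O5 forms, C9-O4 forms, and C9-O5 breaks. Set the drawings side by side. In the reactant `C=[CH:9][O:5]C(C)O`, O5 is the ether oxygen. On one side it holds C9, the inner carbon of the vinyl group. On its other side stands a carbon that bears a methyl group and a hydroxyl group. The partner is formaldehyde, `[O:4]=[CH2:3]`, with C3 doubly bonded to O4. In the product `C=[CH:9][O:4][CH2:3][O:5]C(C)O`, the unit C3-O4 drops to a single bond and stands between C9 and O5. The vinyl group now hangs on O4, and the methylene carbon C3 bridges the two oxygens.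

The four reacting atoms, C3, O4, C9 and O5, therefore close a ring of four atoms at the saddle point. That raises the questions worth asking. How close have the new contacts come? How stretched is the old bond? Does C9 hold its two oxygens alike?

On the geometry, the calculation gives C3-O5 at 1.57 Å and C9-O4 at 1.87 Å and C9-O5 at 1.69 Å at the transition state. For the two bonds at C9, C9-O4 at the transition state, 1.87 Å, is longer than C9-O5, 1.69 Å.

Distances alone do not say how much bonding is present, and a second measure is needed: bond orders are Wiberg bond orders in the IAO basis and charges are IAO charges, at B3LYP-D3(BJ)/def2-SVP on the data set's geometries. The calculation gives C3-O5 with a bond order of 0.71 at the transition state, C9-O4 with a bond order of 0.44 and C9-O5 with a bond order of 0.60. The carbonyl bond of formaldehyde shows up as C3-O4 with a bond order of 1.21. Now to the exchange of oxygens at C9: C9-O5 and C9-O4 are about equally far along at the transition state. In shares of change, C9-O4 has made 42% of its change in bond order at the transition state, and C9-O5 has made 44% of its change in bond order. For the remaining bond, C3-O5 has made 72% of its change in bond order. As to where the saddle point stands between the two sides, the transition state is central.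

How is the charge spread over the ring? The calculation puts -0.54 e on O4 at the transition state and -0.29 e on O5. The two carbons carry 0.16 e on C3 and 0.13 e on C9.

Now your second question, the height. A word on conventions comes beforehand: what follows is electronic energy at B3LYP-D3/TZVP in the gas phase wherever nothing else is named, with each barrier counted from the separate reactants, each as the data set optimised it on its own. The energies are the RGD1 data set's own, at B3LYP-D3/TZVP; the set assigned the saddle point to this reaction with a trained classifier and reports no path followed from it at a DFT level; bond orders and charges are ours, at B3LYP-D3(BJ)/def2-SVP on the data set's geometries. For the climb, the calculation gives a barrier of 55.0 kcal/mol in electronic energy at B3LYP-D3/TZVP in the gas phase (above the separate reactants, each as the data set optimised it on its own). How do the two sides compare? The calculation gives a reaction energy of -18.4 kcal/mol in electronic energy at B3LYP-D3/TZVP in the gas phase (between the molecules of the two sides, each as the data set optimised it on its own). For the way back, pulling formaldehyde out of the product again, it gives a reverse barrier of 73.5 kcal/mol in electronic energy at B3LYP-D3/TZVP in the gas phase (above the product as the data set optimised it on its own).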